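Start at the reactant end of the path, with the two partners on the board and every bond as drawn. Here is the step: `C/[N+:8]([CH2-:3])=[CH:5]/[C:1](C)=O.C[C:2]([N+](=O)[O-])=[CH2:4]>>C[N:8]1[CH2:3][C@:2](C)([N+](=O)[O-])[CH2:4][C@H:5]1[C:1](C)=O`.

As drawn, from left to right, this step is a 1,3-dipolar cycloaddition of an azomethine ylide to an alkene.

Take the left partner, `[CH2-:3]/[N+:8](C)=[CH:5]\[C:1](C)=O`, atom by atom. N8 carries the formal positive charge and a methyl group. C3 is a methylene carbon with the formal negative charge, bonded to N8. N8 also holds a double bond to C5. C5 carries one hydrogen and an acetyl group, whose carbonyl carbon is C1. Now the right partner, `[CH2:4]=[C:2](C)[N+](=O)[O-]`. C2 bears a methyl group and the nitro group, and it is double-bonded to the methylene end, C4.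

Next, look across the arrow. The product, `C[C:1](=O)[C@@H:5]1[CH2:4][C@@:2](C)([N+](=O)[O-])[CH2:3][N:8]1C`, holds a five-membered ring with one nitrogen in it. You can read off what has to happen: two bonds form, C5-C4 and C3-C2, and C4-C2 and N8-C5 each drop to a single bond. The acetyl group stays on C5, and the nitro group stays on C2. So C3 and C5, the two carbons joined to N8, are the atoms to watch on one partner, and C2 and C4 are the atoms to watch on the other. You will meet the open questions as you walk along the path.

You need two conventions for the numbers. Unless something else is named, an energy here is an electronic energy at B3LYP-D3(BJ)/def2-SVP in the gas phase and a barrier is counted from the complex of the two partners. Bond orders are Wiberg bond orders in the IAO basis.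

Now put your eye on the pairs C5 and C4, C3 and C2. Once 1% of the stretch of the path in which the bonds change lies behind, the electronic energy at B3LYP-D3(BJ)/def2-SVP in the gas phase has come to 1.4 kcal/mol above the complex of the two partners; C5-C4 measures 2.67 Å (bond order 0.11), C3-C2 measures 2.80 Å (0.06).

Where does the transition state lie? 36% of the stretch of the path in which the bonds change lies before the transition state.

How high does it stand? The calculation finds a barrier of 4.5 kcal/mol at B3LYP-D3(BJ)/def2-SVP in the gas phase, in electronic energy, above the complex of the two partners. Right beside it, the calculation also has a barrier of 6.2 kcal/mol at ωB97M-V/def2-TZVP//B3LYP-D3(BJ)/def2-SVP in the gas phase, in electronic energy, above the complex of the two partners.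

The shape of this transition state in the calculation is endo, with the nitro group as the reference group on the alkene, and s-cis for the carbonyl group on C5.

How far have the two forming bonds come at this transition state? The two forming bonds have made 28% of their change in bond order at the transition state, on average: by that measure (under 40% early, over 60% late) it is early; where it lies on the way, in per cent of the stretch, is another measure.

Along the path the bonds change in one stage.

Now walk on along the path and return to the pairs C5 and C4, C3 and C2. Once 76% of the stretch of the path in which the bonds change lies behind, the electronic energy at B3LYP-D3(BJ)/def2-SVP in the gas phase has come to 13.5 kcal/mol below the complex of the two partners; C5-C4 measures 1.74 Å (bond order 0.84), C3-C2 measures 1.98 Å (0.66).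

To finish, the path goes on beyond the point at 76% of that stretch: the energy there is still 25.4 kcal/mol above the minimum at the product end of the path. In the calculation, the step has a -38.9 kcal/mol reaction energy at B3LYP-D3(BJ)/def2-SVP in the gas phase, in electronic energy, between the minima at the two ends of the path. For steps of this kind the more reliable ωB97M-V/def2-TZVP puts the reaction energy about 9 kcal/mol lower than B3LYP-D3(BJ)/def2-SVP does, which would make it about -48 kcal/mol for this step.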